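First thought on seeing the structures: this one chain should close on itself. Here is the step as drawn: `CO/[CH:5]=[CH:8]/[CH:1]=[CH:9]/COC/[CH:7]=[CH:4]/C(F)(F)F>>CO[C@H:5]1[CH:8]=[CH:1][C@H:9]2COC[C@H:7]2[C@@H:4]1C(F)(F)F`. The step drawn here, read from left to right, is an intramolecular Diels-Alder reaction.

I fix the atoms before anything else. The methoxy group stands on C5. The trifluoromethyl group stands on C4. An ether tether of three atoms joins C9 to C7. Two bonds form, C5-C4 and C9-C7. In the product, C5, C8, C1, C9, C7 and C4 make a six-membered ring. The tether, with C9 and C7, makes a five-membered ring that holds the oxygen. C8-C1 rises to a double bond. C5-C8, C1-C9 and C4-C7 each drop to a single bond. That settles the drawing.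

Now I follow the forecaster, one commitment at a time. The forecaster thought of C5, C8, C1 and C9 as the diene. It reasoned that the methoxy group would make that diene electron-rich. It reasoned that the trifluoromethyl group would make the double bond between C7 and C4 electron-poor. The methoxy group should push nucleophilic character out to C9. The trifluoromethyl group should pull electrophilic character onto C7. The forecaster noted that the short tether tied those same two atoms to each other. It concluded that geometry and electronics would act on one bond. C9-C7 should then be the shorter new bond at the transition state. The forecaster expected C5-C4 to stay longer. It thought the methoxy and trifluoromethyl groups would resist close approach.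

Next, the cost. The barrier would have to pay for turning the diene out of its extended form. It would also have to pay for bending the ether tether toward the shape of the five-membered ring. The ring closure would add a cost of its own. The forecaster reasoned that the pairing of the two groups would lower that cost.

Last, the position on the path. The forecaster pictured one new bond clearly further on than the other. It pictured the diene still largely intact. It concluded that the transition state would lie roughly midway, and so would be central.

I turn to the calculation. The saddle point carries a single imaginary frequency of 425i cm-1. I take the energy now. Barriers are counted from the reactant at its lowest located minimum; unless something else is named they are given in electronic energy, in the gas phase, at ωB97M-V/def2-TZVP//B3LYP-D3(BJ)/def2-SVP. The climb comes out as a 26.5 kcal/mol barrier in electronic energy above the reactant at its lowest located minimum at ωB97M-V/def2-TZVP//B3LYP-D3(BJ)/def2-SVP in the gas phase. The blind forecast of 23.0 kcal/mol for the barrier in electronic energy above the reactant at its lowest located minimum at ωB97M-V/def2-TZVP//B3LYP-D3(BJ)/def2-SVP in the gas phase lies 3.5 kcal/mol under the calculated value. Over the whole step, the calculation has a reaction energy of -33.9 kcal/mol in electronic energy between the separate, relaxed molecules of the two sides at ωB97M-V/def2-TZVP//B3LYP-D3(BJ)/def2-SVP in the gas phase.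

On to the geometry, one new bond at a time. The optimised saddle point has a C5-C4 distance of 2.37 Å at the transition state. The forecast of 2.45 Å for C5-C4 is 0.08 Å longer than the calculated value and counts as a hit. The second new bond stands at a C9-C7 distance of 2.12 Å. The forecast of 2.05 Å for C9-C7 is 0.07 Å shorter than the calculated value and counts as a hit. C5-C4 at the transition state, 2.37 Å, is longer than C9-C7, 2.12 Å. For scale, I note a C5-C4 distance of 1.55 Å at the product end of the path and a C9-C7 distance of 1.56 Å.

Lengths alone leave me short of a position, so I need electrons. The charges are IAO charges and the bond orders are of Wiberg's kind, in the IAO basis, at B3LYP-D3(BJ)/def2-SVP. At the saddle point I find C5-C4 with a bond order of 0.30 at the transition state and C9-C7 with a bond order of 0.42. Along the diene chain I find C8-C1 with a bond order of 1.43, C5-C8 with a bond order of 1.38 and C1-C9 with a bond order of 1.41. The tethered partner has C4-C7 with a bond order of 1.43.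

How far have the new bonds come? C5-C4 has made 31% of its change in bond order. C9-C7 has made 42% of its change in bond order. On average the two forming bonds stand at 37% of their change in bond order. The pair shows a synchronicity of 0.85 at the transition state. Along the path the bonds change in one stage. The blind forecast that the transition state would be central does not hold: this is an early transition state.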